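Let us start with what stands on the board. The alkene `[CH2:5]=[C:2](C)C` has two methyl groups on C2, while C5 is a plain methylene end. Its partner `C[CH:1]([OH:6])C(N)=O` carries on C1 a methyl group, a primary amide group, the hydrogen H1 and the hydroxyl oxygen O6, which holds H6. With the labels in place the whole step is `C[C:2](C)=[CH2:5].C[CH:1](C(N)=O)[OH:6]>>C[C:1](C(N)=O)=[O:6].C[CH:2](C)[CH3:5]`.

We read the changes off the two sides. H1 goes from carbon to carbon: H1-C1 breaks and C2-H1 forms. H6 goes from oxygen to carbon: H6-O6 breaks and C5-H6 forms. In the same step C1-O6 rises to a double bond and C2-C5 drops to a single bond. So two hydrogens cross from one molecule to the other, and we end with the keto amide `C[C:1](=[O:6])C(N)=O` and the alkane `C[CH:2](C)[CH3:5]`. At the saddle point the reacting atoms C1, H1, C2, C5, H6 and O6 form a ring of six atoms.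

Now we need energies, and we fix the convention before writing any: energies are given in electronic energy at B3LYP-D3(BJ)/def2-SVP in the gas phase, unless something else is named, and a barrier is counted from the separated molecules. That is also the level at which the saddle point and the minima were optimised; any other level we name is a single point on those structures.

Our questions are these. How high is the barrier at the geometry's own level? What do the other two levels make of this same saddle point? And by how much does each differ from the first?

For the barriers, with the saddle point and the minima on both sides kept as optimised at B3LYP-D3(BJ)/def2-SVP, the barrier in electronic energy above the separated molecules in the gas phase comes to 21.5 kcal/mol at B3LYP-D3(BJ)/def2-SVP, 29.0 kcal/mol at B3LYP/def2-SVP and 33.1 kcal/mol at M06-2X/def2-TZVP.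

The reaction energies get a paragraph of their own. At the geometry's own level we write down a reaction energy in electronic energy between the separate, relaxed molecules of the two sides at B3LYP-D3(BJ)/def2-SVP in the gas phase that comes to -16.7 kcal/mol. Beside it goes a reaction energy in electronic energy between the separate, relaxed molecules of the two sides at B3LYP/def2-SVP//B3LYP-D3(BJ)/def2-SVP in the gas phase that comes to -16.9 kcal/mol. The third entry is a reaction energy in electronic energy between the separate, relaxed molecules of the two sides at M06-2X/def2-TZVP//B3LYP-D3(BJ)/def2-SVP in the gas phase that comes to -12.1 kcal/mol.

That leaves the shifts in the barrier, taken in the same order of levels. Set against B3LYP-D3(BJ)/def2-SVP, B3LYP/def2-SVP//B3LYP-D3(BJ)/def2-SVP raises the barrier, counted from the separated molecules, by 7.5 kcal/mol, both in electronic energy in the gas phase. Set against B3LYP-D3(BJ)/def2-SVP, M06-2X/def2-TZVP//B3LYP-D3(BJ)/def2-SVP raises the barrier, counted from the separated molecules, by 11.6 kcal/mol, both in electronic energy in the gas phase.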